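The groups on the reacting atoms can be read straight off the drawing of this step, `C=[C:5]=[C:7](C(N)=O)[NH:9][C:2](=O)O>>[H]/[N:9]=[C:7](\C(N)=O)[C:5](=C)[C:2](=O)O`. By its class are meant the steps of two public data sets, computed anew, that share its pattern of bonds formed, broken and changed in order between the same elements. The reactant is an allene with a carbamic acid on one end. Its three carbons in a row are a methylene end, the middle carbon C5, and C7. C5 carries no group of its own: it has one double bond to the methylene end and one to C7. C7 carries two groups, a primary amide attached through its carbonyl carbon, and the nitrogen N9. N9 bears one hydrogen and the carbon C2, and C2 bears a carbonyl oxygen and a hydroxyl group. The unit that changes its place in this step is C2 with its two oxygens, which starts on a nitrogen and ends on a carbon. C2-C5 forms. C2-N9 breaks. C7-N9 rises to a double bond. C7-C5 drops to a single bond. The reacting atoms C2, C5, C7 and N9 form a ring of four atoms at the saddle point. The amide on C7 and the methylene end on C5 stay as drawn, and so does the hydrogen on N9. The product `[H]/[N:9]=[C:7](/[C:5](=C)[C:2](=O)O)C(N)=O` is new in two places: it has an imine at C7, with N9 doubly bonded to that carbon and still bearing its hydrogen, and it has a carboxylic acid on C5, which now bears the methylene end, C7 and C2. On geometries from B3LYP-D3(BJ)/def2-SVP throughout: electronic energies in the gas phase, with barriers from the minimum at the reactant end of the path. -0.2 kcal/mol: by so much this step's barrier moves from B3LYP/def2-SVP, 59.1 kcal/mol, to B3LYP-D3(BJ)/def2-SVP, 58.9 kcal/mol. Among the 196 steps of its class computed alike the median move is -0.1 kcal/mol; between -1.3 kcal/mol and +0.7 kcal/mol lie eight of ten: this step lies inside that span. A small median move, -0.1 kcal/mol: what counts on a next step of this class computed alike is the allowance, 1.2 kcal/mol around the barrier at B3LYP/def2-SVP with the median added: it held in eight of ten or more of these steps. This step's own sum, 59.0 kcal/mol, misses its barrier at B3LYP-D3(BJ)/def2-SVP by 0.1 kcal/mol: within the allowance; without the median added the miss is 0.2 kcal/mol; this step is itself among the 196 steps counted.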